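`CC(C(N)=O)[CH:4]([OH:9])[C:2](N)=O>>[H]/[O+:9]=[C-:4]\C(C)C(N)=O.N[CH:2]=O`

Of the carbon atoms in the two amide groups, is it the carbonyl carbon next to the hydroxyl-bearing carbon whose charge changes furthest toward negative on the way to the transition state?

The starting molecule `CC(C(N)=O)[CH:4]([OH:9])[C:2](N)=O` is a chain with a primary amide group at each end, a methyl branch and a hydroxyl group. As drawn, C2-H4 forms, while C4-H4 breaks and C4-C2 breaks. The fragments are `[H]/[O+:9]=[C-:4]\C(C)C(N)=O` and formamide `N[CH:2]=O`. In the calculation the product end of the path is one complex in which the product molecules lie side by side.

In e, and in the order reactant end of the path, transition state, product end, the named atoms bear these IAO charges, at B3LYP-D3(BJ)/def2-SVP: O9 -0.54, -0.41, -0.34; C4 0.05, 0.00, 0.00; H4 0.13, 0.15, 0.12; C2 0.43, 0.29, 0.32.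

C2 is the carbonyl carbon of the amide group that leaves as formamide, and among the named atoms C2 has become more negative by 0.14 e on the way to the transition state, more than any other. O9 is the oxygen of the hydroxyl group, bonded to the carbon that the amide group departs from, and among the named atoms O9 has become more positive by 0.13 e on the way to the transition state, more than any other. Of the whole shift in charge on the named atoms the larger part lies before the transition state.

Again reactant end, transition state, product end of the path: the Wiberg orders (IAO basis, at B3LYP-D3(BJ)/def2-SVP) of the bonds that change: C2-H4 0.00, 0.35, 0.89; C4-H4 0.92, 0.57, 0.01; C4-C2 0.94, 0.36, 0.01; C4-O9 0.96, 1.22, 1.47.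

C4-C2 joins the hydroxyl-bearing carbon to the departing amide carbon, C4-H4 is the bond from that same carbon to its one hydrogen, and among the bonds that form or break the one furthest along at the transition state is C4-C2, which breaks, at 62% of its change in bond order; the one least far along is C4-H4, which breaks, at 38%. Reactant end of the path, transition state, product end: in that order, the sum of the Wiberg orders of the changing bonds that end at one atom: C2 (C2-H4 and C4-C2): 0.94, 0.71, 0.90, the transition state's the lowest of the three.

For this cleavage of the amide group with its hydrogen transfer the computed path shows a 90.5 kcal/mol barrier in electronic energy above the minimum at the reactant end of the path at ωB97M-V/def2-TZVP//B3LYP-D3(BJ)/def2-SVP in the gas phase.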